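How much does one methyl group matter when it stands on an atom of the forming ring?

Start from the structures. The hydrogen member is drawn as `c1ccc([N-:1][N+:7]#[CH:6])cc1.[CH2:4]=[O:3]>>c1ccc([N:1]2[N:7]=[CH:6][O:3][CH2:4]2)cc1`. Here `[CH:6]#[N+:7][N-:1]c1ccccc1` meets `[CH2:4]=[O:3]`, and two bonds form: C6-O3 and N1-C4. O3-C4 drops to a single bond, and C6-N7 drops from a triple to a double bond. The product `C1=NN(c2ccccc2)CO1` carries a new ring of five atoms.

The methyl member differs in one group: its partner is `C[CH:4]=[O:3]`, and its product is `C[C@H:4]1[O:3][CH:6]=[N:7][N:1]1c1ccccc1`. The methyl group stands on C4, an atom that gains a bond, and C4 is the carbon end of N1-C4. O3 is bonded to C4 and is one end of C6-O3, which puts the group next to the other new bond.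

Three things are open. How high is the barrier in each member? How far has each new bond come at the transition state? What charge sits on the atoms of N1-C4?

The barrier comes up for settling now. What follows is electronic energy at ωB97M-V/def2-TZVP on geometries from B3LYP-D3(BJ)/def2-SVP in the gas phase wherever nothing else is named, with each barrier counted from the separated molecules. In the calculation, going from the hydrogen member to the methyl member raises the barrier in electronic energy above the separated molecules at ωB97M-V/def2-TZVP//B3LYP-D3(BJ)/def2-SVP in the gas phase by 1.7 kcal/mol, from 4.2 kcal/mol to 5.9 kcal/mol.

That leaves the transition state of each member, and a word on terms belongs here. By bond order is meant the Wiberg bond order in the IAO basis, by charge the IAO charge, at B3LYP-D3(BJ)/def2-SVP. Where on the path does each member stand at that point? The transition state is early in both members.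

The methyl group stands on C4. The bond to ask about now is N1-C4, and then C6-O3. How do these two compare within the methyl member? N1-C4 and C6-O3 are about equally far along at the transition state of the methyl member. And across the two members? Set side by side, the two members are about the same in the share of its change in bond order that C6-O3 has made, the share of its change in bond order that N1-C4 has made, the charge on C6 and the charge on O3, all at the transition state.

The atoms of N1-C4 remain. At the carbon end, where the group was changed, the charge on C4 at the transition state of the hydrogen member, 0.09 e, is more negative than that at the transition state of the methyl member, 0.23 e. At the nitrogen end, the charge on N1 at the transition state of the hydrogen member, -0.19 e, is more positive than that at the transition state of the methyl member, -0.22 e.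

Where does the step end? As computed, the reaction energy in electronic energy between the separate, relaxed molecules of the two sides at ωB97M-V/def2-TZVP//B3LYP-D3(BJ)/def2-SVP in the gas phase for the methyl member, -57.0 kcal/mol, is higher than that for the hydrogen member, -60.3 kcal/mol.

And the barrier from the method that made the geometries? The calculation also has it that the barrier in electronic energy above the separated molecules at B3LYP-D3(BJ)/def2-SVP in the gas phase for the hydrogen member, 2.3 kcal/mol, is lower than that for the methyl member, 3.7 kcal/mol.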